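Which bonds have to be made and broken here? Read them off the reaction as drawn: `COc1ccc([C:4]2=[CH:2][CH2:7]C[CH2:6]2)cc1>>COc1ccc([C:4]2=[CH:6]C[CH:7]=[CH:2]2)cc1.[H][H]`. As drawn, from left to right, this step is a loss of dihydrogen from a five-membered ring (a 1,4-elimination across the ring). Two bonds to hydrogen break, H7-C7 and C6-H6, and one new bond forms, H7-H6, between the two hydrogens that leave the ring. These hydrogens come from two different carbons. What is the molecule on the left? You have `COc1ccc([C:4]2=[CH:2][CH2:7]C[CH2:6]2)cc1`, a cyclopentene with a para-methoxyphenyl group on C4, and C4 is one end of the ring double bond C2-C4. Where do the leaving hydrogens sit? H7 sits on C7, the ring carbon bonded to C2, and H6 sits on C6, the ring carbon bonded to C4. Each of these two carbons is a saturated methylene carbon with two hydrogens on the left, and each has one hydrogen on the right. What happens to the carbon skeleton as drawn? C2-C4 drops to a single bond. C7-C2 rises to a double bond, and C4-C6 rises to a double bond as well. What stands on the right, then? You have two molecules: `COc1ccc([C:4]2=[CH:6]C[CH:7]=[CH:2]2)cc1`, a cyclopentadiene with the para-methoxyphenyl group on C4, and dihydrogen, `[H][H]`. Both reaction energies are differences between the separate, relaxed molecules of the two sides, product side less reactant side; everything here is at B3LYP-D3(BJ)/def2-SVP in the gas phase, the geometries and harmonic frequencies too; throughout this class one molecule becomes two. The correction of this step is -8.9 kcal/mol: its reaction energy is 33.3 kcal/mol in electronic energy and 24.4 kcal/mol with zero-point energy. Every vibration keeps some energy even at absolute zero, its zero-point energy; two molecules made from one have fewer vibrations together than the one had. Across all classes, over 8,144 computed steps in which one molecule becomes two (none larger than 24 non-hydrogen atoms), the correction has a median of -3.8 kcal/mol, and four in five lie between -5.0 kcal/mol and -2.4 kcal/mol; without a class to go by, the estimate is the electronic reaction energy less 3.8 kcal/mol, give or take 1.4 kcal/mol. -7.7 kcal/mol is the median correction of 210 counted steps of this one class; four in five of them lie from -8.9 kcal/mol to -7.6 kcal/mol; the step told here stands at the lower end of that range. The reaction energy with zero-point energy of a further step of this class is estimated by its electronic reaction energy less 7.7 kcal/mol, the margin being 1.2 kcal/mol, as far as that range reaches from the median; a margin here is on the correction alone, not on the reaction energy's own accuracy. For this step the count of molecules alone leads to 29.5 kcal/mol, the calculation to 24.4 kcal/mol: a gap of 5.1 kcal/mol, outside the count's margin of 1.4 kcal/mol. Worked with the class's median, 33.3 kcal/mol less 7.7 kcal/mol comes to 25.6 kcal/mol, 1.2 kcal/mol from the computed 24.4 kcal/mol, inside the class's margin of 1.2 kcal/mol; the nearer estimate is the class's.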